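`O=[C:2]=[C:7](Cl)Cl.CC(C)([N+](=O)[O-])[C:3]#[CH:9]`

Two chlorine atoms sit on C7 of the ketene `O=[C:2]=[C:7](Cl)Cl`, and the oxygen sits on its neighbour C2, which is joined to C7 by a double bond. The alkyne `CC(C)([N+](=O)[O-])[C:3]#[CH:9]` has a hydrogen on its terminal carbon C9; its inner carbon C3 is attached to a carbon that bears two methyl groups and a nitro group, drawn with a formal positive charge on nitrogen and a formal negative charge on one oxygen. The whole reaction is `O=[C:2]=[C:7](Cl)Cl.CC(C)([N+](=O)[O-])[C:3]#[CH:9]>>CC(C)([N+](=O)[O-])[C:3]1=[CH:9][C:7](Cl)(Cl)[C:2]1=O`. The step drawn here, read from left to right, is a [2+2] cycloaddition of a ketene with an alkyne to a cyclobutenone. Two bonds form, each joining a ketene carbon to an alkyne carbon: C7-C9 links the carbon with the two chlorines to the carbon with the hydrogen, and C2-C3 links the carbon with the oxygen to the carbon with the nitro-bearing substituent. C7-C2 drops to a single bond, and C3-C9, a triple bond in the alkyne, is a double bond in the product. The new ring consists of four carbon atoms, with C2 now a ring ketone carbon and C7 a saturated ring carbon. Counted from the separated molecules: electronic energies, gas phase, geometries from B3LYP-D3(BJ)/def2-SVP throughout. 17.9 kcal/mol at M06-2X/def2-TZVP, 17.5 kcal/mol at ωB97M-V/def2-TZVP: this step's barrier moves by -0.4 kcal/mol between the two. In its class 102 steps are computed alike, median move -0.8 kcal/mol; between -1.5 kcal/mol and 0.0 kcal/mol fall eight of ten moves: this step lies inside that span. What carries over to a next step computed alike is the barrier at M06-2X/def2-TZVP plus the class's median, with an allowance of 0.8 kcal/mol, as an estimate of the barrier at ωB97M-V/def2-TZVP: no fewer than eight of ten counted steps lay within the allowance. By themselves this step's two barriers differ by 0.4 kcal/mol; adding the median gives 17.1 kcal/mol and leaves 0.4 kcal/mol: within the allowance. The 102 steps counted do not include this step.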